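On seeing `C[C:10](C(F)(F)F)=[CH2:2].CC(C)[C:4](=[O:3])[O:7][OH:9]>>C[C@:10]1(C(F)(F)F)[CH2:2][O:9]1.CC(C)[C:4]([OH:3])=[O:7]`, the forecaster thought at once of the trifluoromethyl group on C10. As drawn, from left to right, this step is an epoxidation of an alkene by a peracid (the Prilezhaev reaction). Partner A is `[CH2:2]=[C:10](C)C(F)(F)F`, which bears C2 and C10, and partner B is `CC(C)[C:4](=[O:3])[O:7][OH:9]`, which bears O3, C4, H9, O7 and O9. As drawn, C10 carries a methyl group and a trifluoromethyl group, C2 is a bare methylene end, and the two are joined by a double bond. On the other side, O9 carries H9 and is joined to O7, and C4 carries O7, the carbonyl oxygen O3 and an isopropyl group. In the products O9 is bonded to both C2 and C10, the former H9 is bonded to O3, and O7 stays on C4. So C2-O9, C10-O9 and H9-O3 form, and O9-H9 and O9-O7 break.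

The forecaster reasoned that the trifluoromethyl group pulls electron density out of the double bond and weakens the attack of the alkene on the electrophilic oxygen. It reasoned that the methyl group on C10 would only partly make up for that. The forecaster expected this alkene to need a climb above that of an ordinary alkene, and it guessed a figure for the barrier. The forecaster reasoned that the trifluoromethyl group would disfavour positive charge on C10. It thought that C2 would be the open, terminal carbon, and it guessed a length for C2-O9 at the transition state from that. The forecaster expected the hydrogen transfer to trail the carbon-oxygen bond formation. It guessed a length for H9-O3 with the hydrogen still largely on O9. It reasoned that O9-O7 would be only partly broken at that point, that the new carbon-oxygen bonds would still be long, that the hydrogen would not yet have reached O3 and that the double bond would have lost much of its character. The forecaster concluded that the transition state should be central.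

Over to the calculation, where energies are given in electronic energy at ωB97M-V/def2-TZVP//B3LYP-D3(BJ)/def2-SVP in the gas phase and a barrier is counted from the separated molecules, unless something else is named. The calculation starts from a 15.4 kcal/mol barrier above the separated molecules, in electronic energy at B3LYP-D3(BJ)/def2-SVP in the gas phase. Opening up that figure, the 1.9 kcal/mol of electronic energy to distort partner A, the 29.6 kcal/mol of electronic energy to distort partner B and the electronic interaction energy of -16.1 kcal/mol between them add up to the barrier of 15.4 kcal/mol in electronic energy above the separated molecules at B3LYP-D3(BJ)/def2-SVP in the gas phase. The electronic distortion energy of partner B at B3LYP-D3(BJ)/def2-SVP in the gas phase, 29.6 kcal/mol, is larger than that of partner A, 1.9 kcal/mol. The barrier to carry forward is a 27.2 kcal/mol barrier above the separated molecules, in electronic energy at ωB97M-V/def2-TZVP//B3LYP-D3(BJ)/def2-SVP in the gas phase. The blind forecast of 18.0 kcal/mol for the barrier in electronic energy above the separated molecules at ωB97M-V/def2-TZVP//B3LYP-D3(BJ)/def2-SVP in the gas phase came out 9.2 kcal/mol too low. For the step from end to end, the calculation has a reaction energy that comes to -49.3 kcal/mol between the separate, relaxed molecules of the two sides, in electronic energy at ωB97M-V/def2-TZVP//B3LYP-D3(BJ)/def2-SVP in the gas phase.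

The geometry comes next, and the carbons around O9 are the place to begin. The product and the optimised structure on the path give C2-O9 at 1.43 Å at the product end of the path and C2-O9 at 2.00 Å at the transition state. The forecast of 2.00 Å for C2-O9 came out exactly right, which counts as a hit. For the substituted carbon the calculation has C10-O9 at 1.43 Å at the product end of the path and C10-O9 at 2.04 Å at the transition state. The hydrogen has one bond to lose and one to gain. Its old bond runs from O9-H9 at 0.99 Å at the reactant end of the path to O9-H9 at 1.03 Å at the transition state. The new one, to the carbonyl oxygen, comes with H9-O3 at 0.99 Å at the product end of the path and H9-O3 at 1.54 Å at the transition state. The forecast of 1.40 Å for H9-O3 came out 0.14 Å too short. The link between the two peroxide oxygens runs from O9-O7 at 1.43 Å at the reactant end of the path to O9-O7 at 1.87 Å at the transition state.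

That leaves the look of the transition state, and bond orders and charges are the tools for it. By bond order is meant the Wiberg bond order in the IAO basis, by charge the IAO charge, at B3LYP-D3(BJ)/def2-SVP. Along the path the bonds change in one stage. On the charge side, partner A has given up 0.31 e of charge at the transition state, and partner B has taken up 0.31 e of charge at the transition state. At the oxygen that stays on the acid, the calculation has O7 with a charge of -0.15 e at the reactant end of the path and O7 with a charge of -0.34 e at the transition state. As to the orbitals, the gap from the HOMO of partner A to the LUMO of partner B at B3LYP-D3(BJ)/def2-SVP, 7.5 eV, is larger than the gap from the HOMO of partner B to the LUMO of partner A at B3LYP-D3(BJ)/def2-SVP, 7.2 eV. Elsewhere in the two partners the structure shows a bond order of 1.36 for O7-C4 at the transition state, a bond order of 1.46 for C2-C10 and a bond order of 1.54 for C4-O3. Now the bonds on the drawn list, one at a time: C2-O9 has made 39% of its change in bond order, and C10-O9 has made 34% of its change in bond order. O9-O7 has made 49% of its change in bond order. H9-O3 has made 18% of its change in bond order, and O9-H9 has made 16% of its change in bond order. Along the path H9-O3 and O9-H9 change together. Along the path O9-O7 changes before H9-O3. The several forming and breaking bonds have made 31% of their change in bond order on average at the transition state. The blind forecast that the transition state would be central does not hold: the transition state is early.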